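`C[C:3](O)=[O:4].C[C:2](=O)[NH2:1]`

Four atoms, N1, C2, O4 and C3, make up the ring in which the bonds change at the saddle point of `C[C:3](O)=[O:4].C[C:2](=O)[NH2:1]>>C[C:3](O)([O:4][C:2](C)=O)[NH2:1]`. The acid `C[C:3](O)=[O:4]` brings C3 and O4, joined as drawn by a double bond. The amide `C[C:2](=O)[NH2:1]` brings C2 and N1, joined by a single bond. In the product `C[C:3](O)([O:4][C:2](C)=O)[NH2:1]` the amino group stands on C3, and O4 bridges C3 and C2. Two bonds form, C3-N1 and O4-C2. One bond breaks, C2-N1. C3-O4 drops to a single bond. The methyl groups, the hydroxyl group on C3 and the carbonyl oxygen on C2 keep their places in the drawn structures. The saddle point and the minima on both sides were optimised at B3LYP-D3(BJ)/def2-SVP in the gas phase. Each of the two other levels enters as a single point on those structures.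

How high is the barrier of this four-atom exchange, and how far does the number differ between these levels? For what comes next, energies are given in electronic energy at B3LYP-D3(BJ)/def2-SVP in the gas phase, unless something else is named, and a barrier is counted from the separated molecules.

The shifts are taken in turn, beginning from the level of the geometries. Set against B3LYP-D3(BJ)/def2-SVP, M06-2X/def2-TZVP//B3LYP-D3(BJ)/def2-SVP raises the barrier, counted from the separated molecules, by 1.3 kcal/mol, both in electronic energy in the gas phase. For the third level, set against B3LYP-D3(BJ)/def2-SVP, ωB97M-V/def2-TZVP//B3LYP-D3(BJ)/def2-SVP moves the barrier, counted from the separated molecules, by 1.0 kcal/mol, which counts as about the same, both in electronic energy in the gas phase.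

Now the barriers themselves, in the same order of levels. The calculation finds that, with the saddle point and the minima on both sides kept as optimised at B3LYP-D3(BJ)/def2-SVP, the barrier in electronic energy above the separated molecules in the gas phase comes to 41.1 kcal/mol at B3LYP-D3(BJ)/def2-SVP, 42.5 kcal/mol at M06-2X/def2-TZVP and 42.1 kcal/mol at ωB97M-V/def2-TZVP.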